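In `C=[C:1]1[N:3]([C:4](N)=O)[CH2:9]1>>C=[C:1]=[N:3][CH2:9][C:4](N)=O`, which bonds have to be made and which broken? This step is classed by the bonds that change in it: a carbon-carbon bond forms, a carbon-carbon bond breaks, a carbon-nitrogen bond breaks and a carbon-nitrogen single bond becomes a double bond; the other members are steps that start from one molecule, taken from two public data sets and computed anew, that share this pattern. The sorting looks at the changing bonds and at which of them share an atom, at nothing beyond in the molecule; the members hold up to 10 non-hydrogen atoms.

C9-C4 is the one bond to form. C9-C1 and N3-C4 are the two to break, and N3-C1 rises to a double bond.

What stands at these atoms in the reactant? C1, N3 and C9 make up a ring of three atoms, and no atom bears a formal charge. C1 has no hydrogen; outside the ring it carries a double bond to a terminal methylene carbon. C9 is the ring's methylene group. N3 carries a carbamoyl group through C4, and C4 also bears a doubly bonded oxygen and an amino group.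

Where does the carbamoyl group end up? C9 holds it through the new bond to C4, and with C9-C1 lost the ring is open.

What is new at C1 and N3 in the product? C1 now bears two double bonds, one to the terminal methylene carbon and one to N3. N3 now has C1 and C9 as its two neighbours.

The geometries come from B3LYP-D3(BJ)/def2-SVP; the barriers, electronic energies in the gas phase, count from the minimum at the reactant end of the path. This step's barrier is 68.2 kcal/mol at M06-2X/def2-TZVP and 67.4 kcal/mol at ωB97M-V/def2-TZVP: it moves by -0.8 kcal/mol. Over 162 steps of the class, computed alike, that change has a median of -0.3 kcal/mol; its middle eight tenths run from -1.4 kcal/mol to +1.0 kcal/mol: this step lies inside that span. In the median the class hardly moves, by -0.3 kcal/mol: what matters is the allowance; the barrier at ωB97M-V/def2-TZVP of a next step computed alike is estimated by its barrier at M06-2X/def2-TZVP with the class's median added, give or take 1.3 kcal/mol: eight of ten or more of the counted steps lay inside. 0.8 kcal/mol is this step's miss with nothing added, 0.5 kcal/mol its miss with the median added (68.2 kcal/mol gives 67.9 kcal/mol, against 67.4 kcal/mol at ωB97M-V/def2-TZVP); the second is within the allowance. The 162 steps counted include this step.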